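Notes on the dimethylboryl shift around a substituted five-membered ring.

Ring first, from the drawn reactant `COC(OC)[C:3]1=[CH:5][CH:2]=[CH:6][C@@H:9]1[B:8](C)C`. It is a five-membered carbon ring, and the atoms run C3, C5, C2, C6, C9 and back to C3. Double bonds sit between C3 and C5 and between C2 and C6. C9 is the one ring carbon outside them: it carries a hydrogen and the dimethylboryl group, with B8 bound to it. C3 carries the dimethoxymethyl group, two methoxy arms on one carbon, and has no hydrogen. C5, C2 and C6 carry one hydrogen each. C9 has two ring neighbours, and those are the two places boron can go: C6 on one side, with just its hydrogen, and C3 on the other, with the group.

Two rival shifts start from this one structure. The shift away from the group is `COC(OC)[C:3]1=[CH:5][CH:2]=[CH:6][C@@H:9]1[B:8](C)C>>COC(OC)[C:3]1=[CH:9][C@@H:6]([B:8](C)C)[CH:2]=[CH:5]1`. There B8-C6 forms and B8-C9 breaks. C9-C3 rises to a double bond, C2-C5 rises to a double bond, C6-C2 drops to a single bond and C5-C3 drops to a single bond. C3 keeps its group and stays in a double bond, now with C9 as partner.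

The shift onto the substituted carbon is `COC(OC)[C:3]1=[CH:5][CH:2]=[CH:6][C@@H:9]1[B:8](C)C>>COC(OC)[C@@:3]1([B:8](C)C)[CH:5]=[CH:2][CH:6]=[CH:9]1`. Here B8-C3 forms and B8-C9 breaks. C9-C6 rises to a double bond, C5-C2 rises to a double bond, C3-C5 drops to a single bond and C2-C6 drops to a single bond. C3 ends with four single bonds, to C5, C9, B8 and the carbon of the group. Each path forms one bond to boron and breaks one, and the receiving carbon is what tells them apart.

From these structures the forecaster reasoned that boron passing over C3 would press the dimethylboryl group and the dimethoxymethyl group into close contact. That contact should appear at the bridged transition state and should appear again in the product. The forecaster argued that the carbon of the group would also be pushed out of the ring plane. It reasoned that migration toward C6 would bring boron near hydrogens alone and carry none of these penalties. The forecaster expected that the shift away from the group would have the lower barrier, and that the gap would come chiefly from the contact at C3. The forecaster guessed a figure for that gap as well.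

Unless something else is named, an energy here is an electronic energy at ωB97M-V/def2-TZVP on geometries from B3LYP-D3(BJ)/def2-SVP in the gas phase, and a barrier is counted from the reactant at its lowest located minimum. On the order of the two barriers, the blind forecast that the shift away from the group path would have the lower barrier holds: the barrier in electronic energy above the reactant at its lowest located minimum at ωB97M-V/def2-TZVP//B3LYP-D3(BJ)/def2-SVP in the gas phase on the shift onto the substituted carbon path, 6.6 kcal/mol, is higher than that on the shift away from the group path, 5.1 kcal/mol. The blind forecast of 3.0 kcal/mol for the gap by which the shift away from the group path would lie below the other, both barriers taken in electronic energy above the reactant at its lowest located minimum at ωB97M-V/def2-TZVP//B3LYP-D3(BJ)/def2-SVP in the gas phase, came out 1.5 kcal/mol too large, which counts as a hit.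

The shift away from the group path is favoured over the shift onto the substituted carbon path, of the paths computed. Stated as a difference, the barrier in electronic energy above the reactant at its lowest located minimum at ωB97M-V/def2-TZVP//B3LYP-D3(BJ)/def2-SVP in the gas phase of the shift away from the group path lies 1.5 kcal/mol below that of the shift onto the substituted carbon path.

The transition states come next, with one note on terms for them: by bond order is meant the Wiberg bond order in the IAO basis, by charge the IAO charge, at B3LYP-D3(BJ)/def2-SVP. In the calculation, the transition state is central in both paths. Bond by bond, the two paths are about the same in the mean share of their change in bond order that the two forming and breaking bonds have made, the charge on B8, the charge on C9 and the synchronicity, all at the transition state.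

The receiving carbon has a hydrogen in one path and the dimethoxymethyl group in the other, and its charge is the thing to look at: -0.20 e on C6 at the transition state of the shift away from the group path stands beside -0.07 e on C3 at the transition state of the shift onto the substituted carbon path.

Now the two product sides, with boron on C6 in one and on C3 in the other. The reaction energy in electronic energy between the separate, relaxed molecules of the two sides at ωB97M-V/def2-TZVP//B3LYP-D3(BJ)/def2-SVP in the gas phase on the shift onto the substituted carbon path, 3.2 kcal/mol, and that on the shift away from the group path, 2.6 kcal/mol, are about the same.

Last check, the energies on the geometry method itself: the barrier in electronic energy above the reactant at its lowest located minimum at B3LYP-D3(BJ)/def2-SVP in the gas phase on the shift onto the substituted carbon path, 8.1 kcal/mol, is higher than that on the shift away from the group path, 6.3 kcal/mol.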